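How far does the barrier for taking this cyclobutanone apart differ from one level of theory to another?

Let's start from the drawing, `O=[C:6]1[CH2:2][CH2:8][C@@H:4]1c1ncco1`. The ring has four carbons, in the order C6, C2, C8, C4. C6 carries the carbonyl oxygen. C2 and C8 are methylene carbons, with only hydrogens besides their ring neighbours. C4 carries one hydrogen and the oxazole ring, a five-membered ring attached through the carbon that stands between its oxygen and its nitrogen. The carbonyl carbon and the carbon bearing the oxazole are neighbours, joined by C4-C6, and the two methylene carbons are neighbours, joined by C2-C8.

Now look at the right-hand side. The ketene `[CH2:2]=[C:6]=O` keeps C6 and C2, and the alkene `[CH2:8]=[CH:4]c1ncco1` keeps C4 and C8, with the oxazole still on C4. C2-C8 breaks and C4-C6 breaks. C2-C6 rises to a double bond, and C8-C4 rises to a double bond.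

As drawn, from left to right, this step is a [2+2] cycloreversion of a cyclobutanone to a ketene and an alkene.

The geometries come from one level, B3LYP-D3(BJ)/def2-SVP: the saddle point and the minima on both sides were optimised there. Every other level in this answer is a single point on those same geometries.

That splits your question into three parts. What does each other level do to the barrier, set against the geometry's own level? How high is the barrier at each level? And what is the energy of the products at each level?

One convention to keep in mind: what follows is electronic energy at B3LYP-D3(BJ)/def2-SVP in the gas phase wherever nothing else is named, with each barrier counted from the reactant at its lowest located minimum.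

Begin with the two levels whose names start like that of the geometry's own. Going from B3LYP-D3(BJ)/def2-SVP to B3LYP/6-31G(d)//B3LYP-D3(BJ)/def2-SVP, in electronic energy in the gas phase, moves the barrier, counted from the reactant at its lowest located minimum, by 0.8 kcal/mol, which counts as about the same. Going from B3LYP-D3(BJ)/def2-SVP to B3LYP/def2-SVP//B3LYP-D3(BJ)/def2-SVP, in electronic energy in the gas phase, raises the barrier, counted from the reactant at its lowest located minimum, by 1.1 kcal/mol.

Two levels with another name at the front come next, one basis set and then the other. Going from B3LYP-D3(BJ)/def2-SVP to M06-2X/6-311+G(d,p)//B3LYP-D3(BJ)/def2-SVP, in electronic energy in the gas phase, raises the barrier, counted from the reactant at its lowest located minimum, by 2.5 kcal/mol. Going from B3LYP-D3(BJ)/def2-SVP to M06-2X/6-31G(d)//B3LYP-D3(BJ)/def2-SVP, in electronic energy in the gas phase, raises the barrier, counted from the reactant at its lowest located minimum, by 5.4 kcal/mol.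

One level remains, and its basis set carries the same name as that of the geometry's own level. Going from B3LYP-D3(BJ)/def2-SVP to ωB97X-D/def2-SVP//B3LYP-D3(BJ)/def2-SVP, in electronic energy in the gas phase, raises the barrier, counted from the reactant at its lowest located minimum, by 9.2 kcal/mol.

Now the heights themselves, level by level, in that same order. With the saddle point and the minima on both sides kept as optimised at B3LYP-D3(BJ)/def2-SVP, the barrier in electronic energy above the reactant at its lowest located minimum in the gas phase comes to 49.1 kcal/mol at B3LYP-D3(BJ)/def2-SVP, 49.9 kcal/mol at B3LYP/6-31G(d), 50.2 kcal/mol at B3LYP/def2-SVP, 51.7 kcal/mol at M06-2X/6-311+G(d,p), 54.5 kcal/mol at M06-2X/6-31G(d) and 58.3 kcal/mol at ωB97X-D/def2-SVP.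

And the far end of the step, the ketene and the alkene apart from each other? The calculation assigns the step a reaction energy of 23.8 kcal/mol in electronic energy between the separate, relaxed molecules of the two sides at B3LYP-D3(BJ)/def2-SVP in the gas phase. Beside it stands a reaction energy of 20.7 kcal/mol in electronic energy between the separate, relaxed molecules of the two sides at B3LYP/6-31G(d)//B3LYP-D3(BJ)/def2-SVP in the gas phase. Then comes a reaction energy of 19.3 kcal/mol in electronic energy between the separate, relaxed molecules of the two sides at B3LYP/def2-SVP//B3LYP-D3(BJ)/def2-SVP in the gas phase. The next two entries are a reaction energy of 23.5 kcal/mol in electronic energy between the separate, relaxed molecules of the two sides at M06-2X/6-311+G(d,p)//B3LYP-D3(BJ)/def2-SVP in the gas phase and a reaction energy of 28.6 kcal/mol in electronic energy between the separate, relaxed molecules of the two sides at M06-2X/6-31G(d)//B3LYP-D3(BJ)/def2-SVP in the gas phase. The remaining level brings a reaction energy of 30.9 kcal/mol in electronic energy between the separate, relaxed molecules of the two sides at ωB97X-D/def2-SVP//B3LYP-D3(BJ)/def2-SVP in the gas phase.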